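`CC[CH2:6]\[CH:4]=[CH:3]/[CH:1]=[CH:8]\C=C\C(F)(F)F`

An ethyl group sits on C6, and C6 also holds H6. C6 stands next to C4, the start of a run of two double bonds, C4-C3 and C1-C8, joined through C3-C1. C8, at the other end of that run, carries a short alkene arm that ends in a trifluoromethyl group. The reaction as drawn is `CC[CH2:6]\[CH:4]=[CH:3]/[CH:1]=[CH:8]\C=C\C(F)(F)F>>CC/[CH:6]=[CH:4]/[CH:3]=[CH:1]\[CH2:8]/C=C/C(F)(F)F`.

Reading across the arrow, H6 leaves C6 and ends up on C8, so H6-C6 breaks and H6-C8 forms. C6-C4 rises to a double bond, and C3-C1 rises to a double bond. C4-C3 drops to a single bond, and C1-C8 drops to a single bond. The ethyl group stays on C6, and the arm stays on C8. The step drawn here, read from left to right, is a [1,5]-sigmatropic hydrogen shift.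

How high is the climb that H6 has to make? A barrier belongs to one saddle point, yet it can be quoted in several correct ways. So which number is meant when somebody names it, and how far does that number move with what is counted and with how the energy is computed?

As a starting point, energies are given in electronic energy at ωB97M-V/def2-TZVP//B3LYP-D3(BJ)/def2-SVP in the gas phase, unless something else is named, and a barrier is counted from the reactant at its lowest located minimum. The step as drawn then has a barrier of 41.1 kcal/mol in electronic energy above the reactant at its lowest located minimum at ωB97M-V/def2-TZVP//B3LYP-D3(BJ)/def2-SVP in the gas phase.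

Next in line, the same saddle point has a barrier of 37.5 kcal/mol in electronic energy with zero-point energy above the reactant at its lowest located minimum at ωB97M-V/def2-TZVP//B3LYP-D3(BJ)/def2-SVP in the gas phase. The enthalpy of activation is the difference in heat content between the saddle point and the reactant, with vibrational energy at the chosen temperature included. The calculation places the saddle point at a barrier of 37.0 kcal/mol in enthalpy above the reactant at its lowest located minimum at ωB97M-V/def2-TZVP//B3LYP-D3(BJ)/def2-SVP in the gas phase. Free energy comes next, with every low mode treated as harmonic, and the saddle point has a barrier of 38.7 kcal/mol in free energy (harmonic, 1 atm) above the reactant at its lowest located minimum at ωB97M-V/def2-TZVP//B3LYP-D3(BJ)/def2-SVP in the gas phase. Treating the low modes after Grimme gives a barrier of 38.3 kcal/mol in free energy (low modes after Grimme, 1 atm) above the reactant at its lowest located minimum at ωB97M-V/def2-TZVP//B3LYP-D3(BJ)/def2-SVP in the gas phase. A change of standard state is the final item of this kind, and the harmonic count gives a barrier of 38.7 kcal/mol in free energy (harmonic, 1 M) above the reactant at its lowest located minimum at ωB97M-V/def2-TZVP//B3LYP-D3(BJ)/def2-SVP in the gas phase. The count with low modes after Grimme gives a barrier of 38.3 kcal/mol in free energy (low modes after Grimme, 1 M) above the reactant at its lowest located minimum at ωB97M-V/def2-TZVP//B3LYP-D3(BJ)/def2-SVP in the gas phase.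

Now the geometries stay as they are, and only the energy calculation on them changes. With the saddle point and the minima on both sides kept as optimised at B3LYP-D3(BJ)/def2-SVP, the barrier in electronic energy above the reactant at its lowest located minimum in the gas phase comes to 38.9 kcal/mol at B3LYP-D3(BJ)/def2-SVP, 42.0 kcal/mol at M06-2X/def2-TZVP, 36.8 kcal/mol at PBE0-D3(BJ)/def2-SVP, 39.6 kcal/mol at ωB97X-D/def2-SVP and 41.1 kcal/mol at ωB97M-V/def2-TZVP. How does each of these stand against the level that gave the geometries? In electronic energy in the gas phase, the change from B3LYP-D3(BJ)/def2-SVP to M06-2X/def2-TZVP//B3LYP-D3(BJ)/def2-SVP raises the barrier, counted from the reactant at its lowest located minimum, by 3.1 kcal/mol. Next, in electronic energy in the gas phase, the change from B3LYP-D3(BJ)/def2-SVP to PBE0-D3(BJ)/def2-SVP//B3LYP-D3(BJ)/def2-SVP lowers the barrier, counted from the reactant at its lowest located minimum, by 2.1 kcal/mol. Finally, in electronic energy in the gas phase, the change from B3LYP-D3(BJ)/def2-SVP to ωB97X-D/def2-SVP//B3LYP-D3(BJ)/def2-SVP moves the barrier, counted from the reactant at its lowest located minimum, by 0.7 kcal/mol, which counts as about the same.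

That brings us to where the step leads, with the former H6 on C8 and the double bonds now between C6 and C4 and between C3 and C1. The step has a reaction energy of 1.2 kcal/mol in electronic energy between the minima at the two ends of the path at B3LYP-D3(BJ)/def2-SVP in the gas phase. The step shows a reaction energy of -1.4 kcal/mol in electronic energy between the minima at the two ends of the path at ωB97M-V/def2-TZVP//B3LYP-D3(BJ)/def2-SVP in the gas phase.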